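Faced with `N([C@@H](CSC(C)C)CO)C(/[CH:3]=[CH:5]/c1c([nH]c(=O)[nH]c1=O)C)=O.[CH:4]1C[CH:6]=[CH:1][CH:9]=1>>c1(c(C)[nH]c(=O)[nH]c1=O)[C@H:5]1[C@H:6]2C[C@H:4]([CH:9]=[CH:1]2)[C@@H:3]1C(N[C@@H](CSC(C)C)CO)=O`, the forecaster reasoned that the cyclopentadiene would add across the alkene in a single step, with no intermediate. The forecaster was given the structures, the changing bonds, the method and the questions, and no number. The drawn structures fix the atoms at issue: C5 and C3 are the alkene carbons of the substrate, C6 and C4 are the ends of the diene in the cyclopentadiene, and the new bonds are C5-C6 and C3-C4.

The forecaster judged the alkene to be moderately activated. It reasoned that the amide carbonyl on C3 was a modest acceptor, weakened by the donation of its nitrogen. The forecaster argued that the ring on C5 would add little activation, since it was attached through the electron-rich end of an enamine-like double bond. The ring carbonyl was thought to be cross-conjugated with the alkene and to act on it only indirectly. The amide should therefore polarise the alkene, and that should make C5 the more electrophilic end, beta to the carbonyl. The forecaster inferred earlier and stronger bonding at C5-C6 than at C3-C4. It argued that the size of the ring at C5 would moderate that difference between the two distances.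

For the barrier, the forecaster reasoned from a simple acrylic amide meeting cyclopentadiene in the gas phase. The second substituent on the alkene should raise the barrier over that case, with added cost and some lost electrophilicity. Dispersion attraction between the large substrate and the diene should offset part of that penalty, and contact with the ring and amide carbonyl groups should do the same.

In kind, the step is a Diels-Alder reaction. OrbMol v2 (a neural network potential) gave energies and coordinates. The potential was built to copy ωB97M-V/def2-TZVPD. A small network trained on similar steps at the potential's target DFT level corrected both geometries and energies. The measure is gas-phase electronic energy, from the separated molecules.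

The optimised structure of the saddle point comes first here, and it shows C5-C6 at 2.16 Å in the transition state. The guess of 2.17 Å for C5-C6 lay 0.01 Å too long. The other new bond has C3-C4 of length 2.22 Å at the saddle. The forecast of 2.32 Å for C3-C4 ended up 0.10 Å too long. Side by side, C3-C4 in the transition structure, 2.22 Å, is longer than C5-C6, 2.16 Å.

GFN2-xTB gave charges and Wiberg bond orders. The new bonds appear as C5-C6 with a bond order of 0.34 in the transition state and C3-C4 with a bond order of 0.32. The alkene bond of the substrate stands as C5-C3 with a bond order of 1.42. The cyclopentadiene unit shows C6-C1 with a bond order of 1.45, C1-C9 with a bond order of 1.41 and C9-C4 with a bond order of 1.46. The bicyclic adduct `[C@H:6]12[CH:1]=[CH:9][C@@H:4](C2)[C@@H:3]([C@H:5]1c1c([nH]c([nH]c1=O)=O)C)C(=O)N[C@@H](CSC(C)C)CO` has C5-C6 of length 1.57 Å at the path's product end and a C3-C4 distance of 1.56 Å in the path's last minimum.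

Turning to the energies, the step carries a -26.7 kcal/mol reaction energy, between the separated, relaxed molecules of both sides. For the forward direction the computation returns a 16.6 kcal/mol barrier. The blind guess of 12.0 kcal/mol for the barrier was 4.6 kcal/mol too low. The path started from a single starting conformer. The carbonyl group on the alkene lies under the diene (endo), and the other approach is not told here.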